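`C[N+:4]([B-:1](F)(F)[CH2:7][C:5](c1ccc(F)cc1)=[CH2:3])=[CH2:2]>>C[N:4]([B:1](F)F)[CH2:2][CH2:3][C:5](c1ccc(F)cc1)=[CH2:7]`

`C[N+:4]([B-:1](F)(F)[CH2:7][C:5](c1cccc(C#N)c1)=[CH2:3])=[CH2:2]>>C[N:4]([B:1](F)F)[CH2:2][CH2:3][C:5](c1cccc(C#N)c1)=[CH2:7]`

The two reactions drawn here belong to one class: read from left to right, each is a transfer of the allyl group from boron to the imine carbon within the adduct of an allylborane with an imine, over a ring of six, giving an aminoborane.

The single change between the two structures is the aryl group on C5: the 4-fluorophenyl member has fluorine para to the ring carbon bonded to C5, and the 3-cyanophenyl member has a cyano group meta to that carbon. All other atoms are common to both members. In each reactant, B1 carries two fluorines and a formal negative charge and is bonded to N4. N4 carries a formal positive charge and a methyl group, and is double-bonded to the methylene carbon C2. B1 also holds the methylene carbon C7, which is joined to C5, and C5 is double-bonded to the terminal methylene carbon C3. Read along the chain, the atoms run C2, N4, B1, C7, C5, C3. In both members, C3-C2 forms and C7-B1 breaks in the same step. C5-C7 rises to a double bond. C3-C5 drops to a single bond, and N4-C2 drops to a single bond. The aryl group is bonded to C5, an atom of the reacting ring that keeps its three neighbours; C5 is next to C3 and C7, the carbons at which a bond forms and a bond breaks. The fluorine and the cyano group stand further off, on the aryl ring. Each product is an aminoborane with no formal charge on B1 or N4: N4 bears the methyl group, B1 with its two fluorines, and C2; C2 and C3 form a two-carbon link to C5; and C5 carries the aryl group and a terminal double bond to C7.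

For either member a barrier is the height above the reactant at its lowest located minimum; the geometries come from the gas phase for both media; two barriers that lie 1.0 kcal/mol or less apart count as too close to call; the kind of energy and the level stay the same throughout: electronic energy, at B3LYP-D3(BJ)/def2-SVP.

The 4-fluorophenyl member comes to a barrier of 3.2 kcal/mol in the gas phase, the 3-cyanophenyl member to one of 4.7 kcal/mol; the 4-fluorophenyl member's is the lower by 1.5 kcal/mol.

The barriers in a conductor-like polarizable continuum model of toluene are 4.2 kcal/mol for the 4-fluorophenyl member and 5.6 kcal/mol for the 3-cyanophenyl member: the 4-fluorophenyl member has the lower barrier, by 1.4 kcal/mol.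

Set against the gas phase, the conductor-like model of toluene moves the 4-fluorophenyl member's barrier by +1.0 kcal/mol and the 3-cyanophenyl member's by +0.9 kcal/mol; the gap, the 3-cyanophenyl member's barrier less the 4-fluorophenyl member's, goes from +1.5 kcal/mol to +1.4 kcal/mol: a move of 0.1 kcal/mol.

Across 182 counted pairs of 134 reactions in this class, the median size of a barrier's move is 1.1 kcal/mol, that of a gap's move 0.3 kcal/mol; 0.6 kcal/mol or less is the move of eight gaps in ten; of the 117 pairs with a called gap in the gas phase the order is the same in the conductor-like model of toluene for 110, the other way round for none and too close to call for 7; this pair is one of those counted.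

Should a further pair of this class come up, what the gap is in the gas phase serves as the estimate in the conductor-like model of toluene, and eight of ten stay within 0.6 kcal/mol of that; against a gap's 0.3 kcal/mol, a barrier's own median move is 1.1 kcal/mol: twice as much or more; how true the continuum model is lies outside these numbers.

For this pair the gap's move is 0.1 kcal/mol: within the 0.6 kcal/mol that covers eight cases of ten; the order of the two holds, with the 4-fluorophenyl member the lower in the gas phase as in the conductor-like model of toluene.

How often such an estimate holds was counted on some computed cases of the class; for further cases it may hold less often.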